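Which bonds change when this open-chain ketene closes to a ring, and how high is the barrier to that closure?

The structures as drawn show which groups sit on the reacting atoms: `COC(OC)[C:1](/[CH:3]=[CH:2]\[CH:9]=[CH2:4])=[C:7]=O>>COC(OC)[C:1]1=[CH:3][CH:2]=[CH:9][CH2:4][C:7]1=O`. C1 is the substituted carbon of a ketene: it is doubly bonded to C7, and C7 is doubly bonded to oxygen. C1 also bears a dimethoxymethyl group, a carbon with two methoxy groups and one hydrogen. The third bond at C1 goes to C3, the start of an open chain of four carbons. C3 is doubly bonded to C2, C2 is singly bonded to C9, and C9 is doubly bonded to C4, a methylene end. C3, C2 and C9 each carry one hydrogen. The double bond C3-C2 is drawn with C1 and C9 on the same side. Chain and ketene make one run of carbons from C7 through C1, C3, C2 and C9 to C4, with C7 and C4 unbonded at its two ends.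

In the product those two ends are joined. C7-C4 forms, and it is the one new bond, so a six-membered ring closes, made of C1, C3, C2, C9, C4 and C7. No bond breaks outright; the rest of the change is a shift of double bonds along the ring. C7-C1 drops to a single bond, and C1-C3 rises to a double bond. C3-C2 drops to a single bond, and C2-C9 rises to a double bond. C9-C4 drops to a single bond. C7 stays doubly bonded to oxygen, now as a ring ketone, C4 is a methylene group between C9 and C7, and the dimethoxymethyl group stays on C1.

No structure was relaxed in a solvent: each number there rests on single points at the gas-phase geometries and is set against the gas phase; energies are electronic, at B3LYP-D3(BJ)/def2-SVP, the barrier counted from the minimum at the reactant end of the path; 0.5 kcal/mol or less counts as about the same. For this ring closure the calculation gives a barrier of 9.2 kcal/mol in the gas phase. For acetonitrile, the conductor-like model lowers the barrier by 1.0 kcal/mol; SMD lowers it by 0.9 kcal/mol. For toluene, the conductor-like model lowers the barrier by 0.5 kcal/mol; SMD lowers it by 0.4 kcal/mol: both count as about the same as in the gas phase. Between the two solvents in the conductor-like model the barrier differs by 0.5 kcal/mol, which counts as about the same. By charge is meant the IAO charge. The labelled atoms are, as drawn, the carbons C1, C3, C2, C9, C4 and C7 of the new ring: at them C7-C4 forms, C1-C3 and C2-C9 rise to double bonds, and C7-C1, C3-C2 and C9-C4 drop to single bonds. At the transition state the labelled atoms bear 0.12 e less charge, signs aside, than at the reactant end of the path. In every 100 steps computed alike whose labelled atoms bear over 0.10 e less charge, signs aside, at the transition state, acetonitrile in the conductor-like model lowers the barrier in 31, raises it in 34 and leaves it about the same in 35: this step belongs to the 31 with the lower barrier; in SMD acetonitrile lowers this step's barrier.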